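The bonds to make and break are where you begin, and you read them off the tert-butyl member as drawn: `CC[N+:3](=[CH2:4])[C-:6](C#N)[C:9](C(C)(C)C)=[O:5]>>CC[N:3]1[CH2:4][O:5][C:9](C(C)(C)C)=[C:6]1C#N`. What has to happen? C4-O5 forms. N3-C4 drops to a single bond, C9-O5 drops to a single bond, and C6-C9 rises to a double bond. You end at `CCN1COC(C(C)(C)C)=C1C#N`, which holds a five-membered ring.

Now make one change. Here is the trifluoromethyl member: `CC[N+:3](=[CH2:4])[C-:6](C#N)[C:9](C(F)(F)F)=[O:5]>>CC[N:3]1[CH2:4][O:5][C:9](C(F)(F)F)=[C:6]1C#N`. Where does the change sit? The group differs on C9, and C9 is bonded to O5, one end of the new bond. C9 is also an end of C6-C9 and of C9-O5. The group stands next to the bond that forms, then, on an atom whose own bonds are changing.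

That leaves you with four questions. What does the swap do to the barrier? How far along the path is each transition state? What charge do the two ends of the new bond carry there? And where does the step end?

Take the barrier. A word of convention on energies: energies are given in electronic energy at ωB97M-V/def2-TZVP//B3LYP-D3(BJ)/def2-SVP in the gas phase and a barrier is counted from the reactant at its lowest located minimum, unless something else is named. With that agreed, put the two members side by side: going from the trifluoromethyl member to the tert-butyl member lowers the barrier in electronic energy above the reactant at its lowest located minimum at ωB97M-V/def2-TZVP//B3LYP-D3(BJ)/def2-SVP in the gas phase by 2.8 kcal/mol, from 8.6 kcal/mol to 5.8 kcal/mol.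

Now look at each transition state. You need a convention here too: the charges are IAO charges and the bond orders are of Wiberg's kind, in the IAO basis, at B3LYP-D3(BJ)/def2-SVP. How far along are they? In the calculation, the transition state is early in both members.

Then the new bond. Its ends are C4, the methylene carbon, and O5, the carbonyl oxygen of the reactant. What charge does each carry at the saddle point? The two members are about the same in the charge on C4 and the charge on O5, all at the transition state.

Where does the step end? Follow each member on to its ring, here `CCN1COC(C(F)(F)F)=C1C#N` for the trifluoromethyl member: the reaction energy in electronic energy between the reactant and the product, each at its lowest located minimum at ωB97M-V/def2-TZVP//B3LYP-D3(BJ)/def2-SVP in the gas phase for the trifluoromethyl member, -6.3 kcal/mol, is higher than that for the tert-butyl member, -11.2 kcal/mol.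

Finally, set this second pair of barriers beside the ones you started from: the barrier in electronic energy above the reactant at its lowest located minimum at B3LYP-D3(BJ)/def2-SVP in the gas phase for the trifluoromethyl member, 10.2 kcal/mol, is higher than that for the tert-butyl member, 7.6 kcal/mol.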